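`N[C:6](N)=[CH2:1].O=[CH:2][CH3:5]`

I start with the bonds. C6-C5 forms. C1-C2 forms. C5-C2 breaks. C6-C1 drops to a single bond. That is the whole ledger, and I read it off `N[C:6](N)=[CH2:1].O=[CH:2][CH3:5]>>N[C:6](N)([CH2:1][CH:2]=O)[CH3:5]`.

Now the molecules. One is `[CH2:1]=[C:6](N)N`, with two amino groups on C6 and a methylene end at C1. The other is `[CH3:5][CH:2]=O`, where the aldehyde carbon C2 carries the methyl carbon C5. In `[CH3:5][C:6](N)(N)[CH2:1][CH:2]=O` the methyl group stands on C6 and the aldehyde carbon is joined to C1. I commit to that reading: the bond between methyl and aldehyde carbon is given up, and each piece of it finds its own end of the old double bond.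

The reacting atoms are C6, C1, C2 and C5. At the saddle point they form a ring of four atoms.

Next I need an energy, and with it a convention. I fix it once: unless something else is named, an energy here is an electronic energy at B3LYP-D3(BJ)/def2-SVP in the gas phase, and a barrier is counted from the separated molecules. The saddle point and the minima on both sides were optimised at that level. Every other level is a single point on those geometries.

My questions are plain. What does each of the other levels do to the barrier? What does the dispersion term do?

I take the dispersion term to begin with: at B3LYP-D3(BJ)/def2-SVP, in electronic energy, the D3(BJ) dispersion term lowers the barrier, counted from the separated molecules, by 6.5 kcal/mol.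

Then the next level in line: in electronic energy in the gas phase, the change from B3LYP-D3(BJ)/def2-SVP to M06-2X/def2-TZVP//B3LYP-D3(BJ)/def2-SVP raises the barrier, counted from the separated molecules, by 6.8 kcal/mol.

Then the remaining level: in electronic energy in the gas phase, the change from B3LYP-D3(BJ)/def2-SVP to ωB97M-V/def2-TZVP//B3LYP-D3(BJ)/def2-SVP raises the barrier, counted from the separated molecules, by 6.4 kcal/mol.

Those are the shifts. How high is the barrier itself in each case? I write the values side by side: with the saddle point and the minima on both sides kept as optimised at B3LYP-D3(BJ)/def2-SVP, the barrier in electronic energy above the separated molecules in the gas phase comes to 43.0 kcal/mol at B3LYP-D3(BJ)/def2-SVP, 49.5 kcal/mol at B3LYP/def2-SVP, 49.8 kcal/mol at M06-2X/def2-TZVP and 49.3 kcal/mol at ωB97M-V/def2-TZVP.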